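One group is swapped and nothing else. The alkyne `CC(=O)N(C)C[C:6]#[CH:5]` carries an acetyl(methyl)amino group on the methylene carbon attached to C6, and the alkyne `COC(C[C:6]#[CH:5])OC` carries a dimethoxymethyl group on that same carbon. In the first case that methylene carbon is bonded to an amide nitrogen, and in the second to an acetal carbon with two methoxy groups. Both alkynes meet the same partner, `C[N+:9](=[CH2:8])[CH2-:7]`, which has a formal plus charge on N9 and a formal minus charge on C7.

As drawn, the acetyl(methyl)amino member runs `C[N+:9](=[CH2:8])[CH2-:7].CC(=O)N(C)C[C:6]#[CH:5]>>CC(=O)N(C)C[C:6]1=[CH:5][CH2:8][N:9](C)[CH2:7]1` and the dimethoxymethyl member runs `C[N+:9](=[CH2:8])[CH2-:7].COC(C[C:6]#[CH:5])OC>>COC(C[C:6]1=[CH:5][CH2:8][N:9](C)[CH2:7]1)OC`. C5 is the terminal alkyne carbon and C6 the inner one. C8 joins C5, C7 joins C6, C5-C6 drops from a triple to a double bond, and C8-N9 drops to a single bond. Each product carries a five-membered ring with the nitrogen in it.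

The swapped group stands on no atom that gains a bond: one methylene carbon lies between it and C6. Does a change at that distance reach the barrier? Does it reach the way the two new bonds grow? Does it reach the end of the step?

The setting, unless another is named: electronic energy, ωB97M-V/def2-TZVP//B3LYP-D3(BJ)/def2-SVP, the gas phase, with a barrier measured from the separated molecules. For the barrier of this pair, going from the dimethoxymethyl member to the acetyl(methyl)amino member lowers the barrier in electronic energy above the separated molecules at ωB97M-V/def2-TZVP//B3LYP-D3(BJ)/def2-SVP in the gas phase by 1.7 kcal/mol, from -0.8 kcal/mol to -2.5 kcal/mol.

Now the two transition states, taking the acetyl(methyl)amino member first. By bond order is meant the Wiberg bond order in the IAO basis, by charge the IAO charge, at B3LYP-D3(BJ)/def2-SVP. The swap was made beside C6. The bond to ask about is C7-C6, then C8-C5. How far has each come in the two members? In the calculation, at the transition state of the acetyl(methyl)amino member, C8-C5 and C7-C6 are about equally far along. Turning to the dimethoxymethyl member, C8-C5 and C7-C6 are about equally far along at the transition state of the dimethoxymethyl member.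

Where on the path do these structures stand? The transition state is early in both members. Setting the two saddle points side by side, the two members are about the same in the mean share of their change in bond order that the two forming bonds have made, the charge on C8, the charge on C7, the charge on C5, the charge on C6 and the synchronicity, all at the transition state.

Where does the step end, once the ring has closed? For the finished rings, the reaction energy in electronic energy between the separate, relaxed molecules of the two sides at ωB97M-V/def2-TZVP//B3LYP-D3(BJ)/def2-SVP in the gas phase for the dimethoxymethyl member, -87.3 kcal/mol, is higher than that for the acetyl(methyl)amino member, -89.8 kcal/mol.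

For the barrier from the method behind the geometries, the barrier in electronic energy above the separated molecules at B3LYP-D3(BJ)/def2-SVP in the gas phase for the dimethoxymethyl member, -4.2 kcal/mol, and that for the acetyl(methyl)amino member, -4.8 kcal/mol, are about the same.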